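In the reaction `C[C:8]#[N+:7][O-:2].CO/[CH:9]=[CH:4]/C#N>>CO[C@H:9]1[C:8](C)=[N:7][O:2][C@@H:4]1C#N`, a methyl group sits on C8 of the nitrile oxide, and C8 is joined to N7 by a triple bond. N7 carries a formal positive charge, and O2, bonded to N7, carries a formal negative charge. On the alkene, C9 bears a methoxy group and C4 bears a cyano group, and each of these two carbons also carries one hydrogen. As drawn, the methoxy and cyano groups stand trans across the C9-C4 double bond.

Which atoms of the two partners become bonded? The product settles that: C8 is bonded to C9, the carbon with the methoxy group, and O2 is bonded to C4, the carbon with the cyano group.

What does the product contain? Going round its ring, one passes O2, N7, C8, C9 and C4, then returns to O2, so the ring has five members. The methyl group stands on C8, which is doubly bonded to N7. C9 and C4 are drawn as stereocentres, and the product bears no formal charges.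

How do the bonds change? C8-C9 forms, and O2-C4 forms. C8-N7 drops to a double bond, and C9-C4 drops to a single bond. The calculation describes all of this as one step through one saddle point, at which the reacting atoms form a ring of five atoms.

How high is this saddle point?

Energies are electronic, at B3LYP-D3(BJ)/def2-SVP; the barrier is counted from the complex of the two partners; each number in a solvent rests on single points at the gas-phase geometries and is set against the gas phase; 0.5 kcal/mol or less counts as about the same. The calculation gives the step a barrier of 25.0 kcal/mol in the gas phase. The conductor-like model lowers the barrier by 2.4 kcal/mol in acetonitrile and lowers it by 1.2 kcal/mol in toluene. SMD lowers the barrier by 2.7 kcal/mol in acetonitrile and lowers it by 0.8 kcal/mol in toluene. Which of the two continuum models is used, the conductor-like one or SMD, moves the barrier by no more than 0.5 kcal/mol for either solvent.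

The charges are IAO charges. The labelled atoms are C8, N7 and O2 of the nitrile oxide and C9 and C4 of the alkene; at them C8-C9 and O2-C4 form, C8-N7 drops to a double bond and C9-C4 drops to a single bond. At the transition state the labelled atoms bear 0.32 e less charge, signs aside, than at the reactant end of the path. In every 100 steps computed alike whose labelled atoms bear over 0.10 e less charge, signs aside, at the transition state, acetonitrile in the conductor-like model lowers the barrier in 31, raises it in 33 and leaves it about the same in 36: this step belongs to the 31 with the lower barrier; in SMD acetonitrile lowers this step's barrier.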